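`COC(OC)[C:1]1=[C:9](OC)[CH2:2][S:5](=O)(=O)[CH2:6]1`

On the board we have a five-membered ring with sulfur in it. S5 carries two oxygens and sits between the methylene carbons C2 and C6. C1 and C9 are the two carbons of the ring double bond. C1 bears the dimethoxymethyl group and C9 bears a methoxy group, which puts both groups one atom away from the methylene carbons. We write the step out in full: `COC(OC)[C:1]1=[C:9](OC)[CH2:2][S:5](=O)(=O)[CH2:6]1>>COC(OC)[C:1]([C:9](OC)=[CH2:2])=[CH2:6].O=[S:5]=O`. As drawn, C6-S5 and C2-S5 break, and S5 leaves with both of its oxygens. C1-C9 drops to a single bond, while C6-C1 and C9-C2 rise to double bonds.

The step drawn here, read from left to right, is a cheletropic loss of sulfur dioxide from a 3-sulfolene to a diene.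

What should the two groups do to the energy? The forecaster reasoned that the methoxy group on C9 should favour the ring alkene of the reactant over the methylene end it lands on. It reasoned that this should push both the barrier and the reaction energy up. The forecaster expected the dimethoxymethyl group beside the methoxy group to twist the diene and cost it conjugation. It argued that leaving the ring alkene should repay part of that cost, and that free sulfur dioxide should be a stable molecule. The forecaster concluded that the step should be uphill in electronic energy once the barrier is crossed.

We fix the convention now: barriers are counted from the reactant at its lowest located minimum; unless something else is named they are given in electronic energy, in the gas phase, at ωB97M-V/def2-TZVP//B3LYP-D3(BJ)/def2-SVP. For this saddle point the calculation gives a 31.9 kcal/mol barrier in electronic energy above the reactant at its lowest located minimum at ωB97M-V/def2-TZVP//B3LYP-D3(BJ)/def2-SVP in the gas phase. The blind forecast of 34.0 kcal/mol for the barrier in electronic energy above the reactant at its lowest located minimum at ωB97M-V/def2-TZVP//B3LYP-D3(BJ)/def2-SVP in the gas phase came out 2.1 kcal/mol too high.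

Let us walk through the kinds of energy. Zero-point energy is the vibrational energy that a molecule keeps even in its lowest vibrational state. Taking that term in, we arrive at a 30.4 kcal/mol barrier in electronic energy with zero-point energy above the reactant at its lowest located minimum at ωB97M-V/def2-TZVP//B3LYP-D3(BJ)/def2-SVP in the gas phase. Next comes a 30.5 kcal/mol barrier in enthalpy above the reactant at its lowest located minimum at ωB97M-V/def2-TZVP//B3LYP-D3(BJ)/def2-SVP in the gas phase. Then we write a 30.7 kcal/mol barrier in free energy (harmonic, 1 atm) above the reactant at its lowest located minimum at ωB97M-V/def2-TZVP//B3LYP-D3(BJ)/def2-SVP in the gas phase. Moving the standard state, we have a 30.7 kcal/mol barrier in free energy (harmonic, 1 M) above the reactant at its lowest located minimum at ωB97M-V/def2-TZVP//B3LYP-D3(BJ)/def2-SVP in the gas phase. The low modes get their own treatment in a 30.4 kcal/mol barrier in free energy (low modes after Grimme, 1 atm) above the reactant at its lowest located minimum at ωB97M-V/def2-TZVP//B3LYP-D3(BJ)/def2-SVP in the gas phase. The other standard state leaves a 30.4 kcal/mol barrier in free energy (low modes after Grimme, 1 M) above the reactant at its lowest located minimum at ωB97M-V/def2-TZVP//B3LYP-D3(BJ)/def2-SVP in the gas phase.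

Now to where the step leads. The path ends with an 11.9 kcal/mol reaction energy in electronic energy between the minima at the two ends of the path at ωB97M-V/def2-TZVP//B3LYP-D3(BJ)/def2-SVP in the gas phase. The geometry level gives a -2.2 kcal/mol reaction energy in electronic energy between the minima at the two ends of the path at B3LYP-D3(BJ)/def2-SVP in the gas phase. The separated products come with a 16.9 kcal/mol reaction energy in electronic energy between the separate, relaxed molecules of the two sides at ωB97M-V/def2-TZVP//B3LYP-D3(BJ)/def2-SVP in the gas phase. The blind forecast of 17.0 kcal/mol for the reaction energy in electronic energy between the separate, relaxed molecules of the two sides at ωB97M-V/def2-TZVP//B3LYP-D3(BJ)/def2-SVP in the gas phase came out 0.1 kcal/mol too high, which counts as a hit.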